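`Fc1cccc([C@@H:2]([CH:9]=[CH2:6])[O:8][C:5](C(Cl)(Cl)Cl)=[NH:3])c1`

C2 carries a meta-fluorophenyl ring, and it is also bonded to O8 and to the alkene carbon C9. C9 is double-bonded to C6, a methylene end. O8 leads on to C5, which bears the trichloromethyl group and is double-bonded to N3, and N3 carries one hydrogen. The reaction as drawn is `Fc1cccc([C@@H:2]([CH:9]=[CH2:6])[O:8][C:5](C(Cl)(Cl)Cl)=[NH:3])c1>>Fc1cccc(/[CH:2]=[CH:9]/[CH2:6][NH:3][C:5](C(Cl)(Cl)Cl)=[O:8])c1`.

The step drawn here, read from left to right, is a [3,3]-sigmatropic rearrangement of an allylic imidate to an amide (the Overman type).

As drawn, N3-C6 forms and O8-C2 breaks. C5-O8 rises to a double bond and N3-C5 drops to a single bond. C2-C9 rises to a double bond and C9-C6 drops to a single bond. The six atoms N3, C5, O8, C2, C9 and C6 make up the ring of the transition state, a chair.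

The forecaster reasoned that loosening O8-C2 would leave a partly cationic benzylic centre at C2, stabilised by the aryl ring. It reasoned that the trichloromethyl group would make the imidate a good leaving partner. The forecaster expected O8-C2 to change before N3-C6 for these two reasons. The forecaster judged that N3-C6 would lag at the unsubstituted carbon C6. The forecaster concluded that the transition state would be early because the breaking bond would dominate. The forecaster assumed that benzylic activation would govern the height of the barrier. The forecaster pictured a path through a single transition state in one stage.

From here on the path itself is the subject. Barriers are counted from the minimum at the reactant end of the path; unless something else is named they are given in electronic energy, in the gas phase, at B3LYP-D3(BJ)/def2-SVP. The bond orders are of Wiberg's kind, in the IAO basis and the charges are IAO charges.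

Where does the transition state lie? The transition state lies at 41% of the stretch of the path in which the bonds change. The blind forecast that the transition state would be early does not hold: judged by how far the bond changes have come at the transition state, 41% on average (under 40% early, over 60% late), the transition state is central; the per cent of the stretch says where it lies on the way, which is another measure.

How high is this saddle point? The calculation puts the climb at a 33.1 kcal/mol barrier in electronic energy above the minimum at the reactant end of the path at ωB97M-V/def2-TZVP//B3LYP-D3(BJ)/def2-SVP in the gas phase. The path's own profile has a 26.0 kcal/mol barrier in electronic energy above the minimum at the reactant end of the path at B3LYP-D3(BJ)/def2-SVP in the gas phase. The blind forecast of 27.0 kcal/mol for the barrier in electronic energy above the minimum at the reactant end of the path at B3LYP-D3(BJ)/def2-SVP in the gas phase came out 1.0 kcal/mol too high, which counts as a hit.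

Do O8-C2 and N3-C6 change together or one after the other? The blind forecast that O8-C2 would change before N3-C6 along the path holds: along the path N3-C6 lags behind O8-C2. O8-C2 is half changed at 32% of the stretch of the path in which the bonds change, and N3-C6 is half changed at 63% of that stretch. The blind forecast that the path would run in one stage holds: along the path the bonds change in one stage.

Watch the pair N3 and C6 against the pair O8 and C2. 50% into the stretch of the path in which the bonds change, the electronic energy at B3LYP-D3(BJ)/def2-SVP in the gas phase stands at 25.1 kcal/mol above the minimum at the reactant end of the path; N3-C6 is 2.25 Å long (bond order 0.32), O8-C2 is 2.11 Å long (0.24).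

N3-C6 and O8-C2 stay the bonds to watch. 97% into that stretch the energy stands at 0.0 kcal/mol; N3-C6 is 1.55 Å long (bond order 0.90), O8-C2 is 2.45 Å long (0.03).

At 97% of that stretch the path is not yet at its end: the energy there lies 23.8 kcal/mol above the minimum at the product end of the path. The calculation gives a reaction energy in electronic energy between the minima at the two ends of the path at B3LYP-D3(BJ)/def2-SVP in the gas phase that comes to -23.8 kcal/mol.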